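`COc1ccc([N+:3]([BH3-:9])=[C:1](C)C)cc1>>COc1ccc([N:3]([BH2:9])[CH:1](C)C)cc1`

`CC(C)[N+:3]([BH3-:9])=[C:1](C)C>>CC(C)[N:3]([BH2:9])[CH:1](C)C`

The two reactions drawn here belong to one class: read from left to right, each is a hydride shift from boron to carbon in the Lewis adduct of a borane and an imine.

The 4-methoxyphenyl member and the isopropyl member share one reacting core. In each, N3 is double-bonded to C1, which carries two methyl groups, and N3 is also bonded to B9, a boron bearing three hydrogens, H9 among them. As drawn, N3 has a formal positive charge and B9 a formal negative charge. The same changes are drawn in both reactions: the H9-C1 bond forms, the B9-H9 bond breaks, and C1-N3 drops to a single bond. The one group that is changed is bonded directly to N3, an end of the C1-N3 bond, and stands one bond from both C1 and B9. In the 4-methoxyphenyl member this group is a six-membered benzene ring, with a methoxy group on the ring carbon opposite the one bonded to N3. In the isopropyl member it is an isopropyl group. Each product is neutral: N3 carries B9, now with two hydrogens, and C1 carries the former H9 and two methyl groups, which makes it the central carbon of an isopropyl group. The product of the 4-methoxyphenyl member has a 4-methoxyphenyl group and an isopropyl group on N3; that of the isopropyl member has two isopropyl groups there.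

One set of geometries, from B3LYP-D3(BJ)/def2-SVP, serves both levels; either member's barrier starts from the reactant at its lowest located minimum; which barrier is the lower is said only for gaps over 1.0 kcal/mol; every barrier below is an electronic energy in the gas phase. At M06-2X/def2-TZVP the barrier is 25.6 kcal/mol for the 4-methoxyphenyl member and 24.9 kcal/mol for the isopropyl member: the two lie 0.7 kcal/mol apart, too close to call. The 4-methoxyphenyl member comes to a barrier of 26.1 kcal/mol at ωB97M-V/def2-TZVP, the isopropyl member to one of 24.8 kcal/mol, a gap of 1.3 kcal/mol with the isopropyl member as the lower. With the change of level the 4-methoxyphenyl member's barrier moves by +0.5 kcal/mol and the isopropyl member's by -0.1 kcal/mol; the gap, the isopropyl member's barrier less the 4-methoxyphenyl member's, goes from -0.7 kcal/mol to -1.3 kcal/mol: a move of 0.6 kcal/mol. Over 115 counted pairs, made of 80 reactions of this class, 0.5 kcal/mol is the median size of a barrier's move and 0.4 kcal/mol that of a gap's; eight of ten gaps move by 0.8 kcal/mol or less; among the 73 pairs with a called gap at M06-2X/def2-TZVP the order is the same at ωB97M-V/def2-TZVP for 70, the other way round for none and too close to call for 3; this pair is one of those counted. Should a further pair of this class come up, the gap at M06-2X/def2-TZVP stands for the gap at ωB97M-V/def2-TZVP, give or take 0.8 kcal/mol in eight cases of ten; against a gap's 0.4 kcal/mol, a barrier's own median move is 0.5 kcal/mol: more, but not twice as much; these numbers are on the change of level alone, not on how true either level is. Worked on this pair: a move of 0.6 kcal/mol, within the allowance of 0.8 kcal/mol; too close to call at M06-2X/def2-TZVP, the pair's order is called at ωB97M-V/def2-TZVP: the isopropyl member has the lower barrier.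

How often such an estimate holds was counted on some computed cases of the class; for further cases it may hold less often.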